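`C[Se@:1](=[O:6])[CH2:3]/[CH:7]=[CH:5]/C1OCCO1`

Student: How does the oxygen on selenium in this molecule end up on carbon, and what does the trip cost?

Tutor: Start with the bonds that have to change. C5-O6 has to form, and C3-Se1 has to break. Here is the reaction with its atoms labelled: `C[Se@:1](=[O:6])[CH2:3]/[CH:7]=[CH:5]/C1OCCO1>>C[Se:1][O:6][C@@H:5](C1OCCO1)[CH:7]=[CH2:3]`. Read the left side. Se1 carries a methyl group, O6 with a double bond, and the methylene carbon C3. C3 is bonded to C7, C7 is joined by a double bond to C5, and C5 carries a ring of five atoms, two of them oxygen. Now read the right side. Se1 still holds its methyl group, and its other partner is O6, which is joined by single bonds to Se1 and to C5. C5 keeps the ring and is singly bonded to C7, and C7 and C3 make up a terminal double bond. O6 is the atom to watch: it starts on Se1 and finishes on C5. The methyl group and the ring stay out of the bonds that change. Se1 is drawn as a stereocentre on the left, and C5 is drawn as one on the right. Along the way, C7-C3 rises to a double bond, C5-C7 drops to a single bond and Se1-O6 drops to a single bond.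

The step drawn here, read from left to right, is a [2,3]-sigmatropic rearrangement of an allylic sulfoxide or selenoxide (the Mislow-Evans type).

Se1, O6, C5, C7 and C3 are the reacting atoms, and at the transition state they form a ring of five atoms. We can walk the path now, and two conventions come with it. The setting, unless another is named: electronic energy, B3LYP-D3(BJ)/def2-SVP, the gas phase, with a barrier measured from the minimum at the reactant end of the path. The bond orders are of Wiberg's kind, in the IAO basis and the charges are IAO charges.

Look at C5-O6 and C3-Se1. Once 51% of the stretch of the path in which the bonds change lies behind, the electronic energy at B3LYP-D3(BJ)/def2-SVP in the gas phase has come to 9.5 kcal/mol above the minimum at the reactant end of the path; C5-O6 measures 2.22 Å (bond order 0.25), C3-Se1 measures 2.48 Å (0.45). Where does the transition state lie? The transition state lies at 56% of the stretch of the path in which the bonds change. How high does it stand? The climb comes out as a barrier of 9.7 kcal/mol at B3LYP-D3(BJ)/def2-SVP in the gas phase, in electronic energy, above the minimum at the reactant end of the path. Beside that stands a barrier of 18.0 kcal/mol at ωB97M-V/def2-TZVP//B3LYP-D3(BJ)/def2-SVP in the gas phase, in electronic energy, above the minimum at the reactant end of the path. And how far have the two bonds gone in bond order at that point? The two forming and breaking bonds have made 41% of their change in bond order at the transition state, on average: by that measure (under 40% early, over 60% late) it is central; where it lies on the way, in per cent of the stretch, is another measure. Along the path the bonds change in one stage.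

Now go over the top and read C5-O6 and C3-Se1 again. Once 98% of the stretch of the path in which the bonds change lies behind, the electronic energy at B3LYP-D3(BJ)/def2-SVP in the gas phase has come to 6.0 kcal/mol below the minimum at the reactant end of the path; C5-O6 measures 1.47 Å (bond order 0.89), C3-Se1 measures 2.90 Å (0.05). The path goes on beyond the point at 98% of that stretch: the energy there is still 11.2 kcal/mol above the minimum at the product end of the path. The step as a whole has a reaction energy of -17.2 kcal/mol at B3LYP-D3(BJ)/def2-SVP in the gas phase, in electronic energy, between the minima at the two ends of the path.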